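`C[C:9]1=[C:2](C)[C@@H:3](Br)[C:1]1=O>>C[C:9](/[C:2](C)=[CH:3]\Br)=[C:1]=O`

`C[C:9]1=[C:2](C)[C@@H:3](C(F)(F)F)[C:1]1=O>>C[C:9](/[C:2](C)=[CH:3]\C(F)(F)F)=[C:1]=O`

The two reactions drawn here belong to one class: read from left to right, each is an electrocyclic ring opening of a cyclobutenone to a vinylketene.

One thing differs between the two drawings: C3 carries a bromine atom in the bromo member and a trifluoromethyl group in the trifluoromethyl member. All the other atoms are the same in both. Each starting molecule is a ring of four carbon atoms with a ketone in it and one carbon-carbon double bond, and each carbon of that double bond has a methyl group. Going round the ring, the carbonyl carbon C1 is joined to C9, C9 is double-bonded to C2, C2 is joined to C3, and C3 is joined back to C1. C3 also holds one hydrogen. The bond changes are the same in both members. C1-C3 breaks, and the ring opens. C1-C9 rises to a double bond, C2-C3 rises to a double bond, and C9-C2 drops to a single bond. The changed group stands directly on C3, an atom at one end of the bond that breaks. Each product is an open chain. In it C1 is the ketene carbon, double-bonded to oxygen and to C9, and C9 is singly bonded to C2 of the C2-C3 double bond, with the bromine atom or the trifluoromethyl group on C3.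

Each structure is the one optimised in the gas phase, with the solvent model added by a single-point calculation; both members' barriers are counted from the reactant at its lowest located minimum; a gap is called only where it is larger than 1.0 kcal/mol; the barriers are given in electronic energy, all of them at B3LYP-D3(BJ)/def2-SVP.

For the bromo member the barrier in the gas phase is 35.1 kcal/mol, for the trifluoromethyl member it is 28.6 kcal/mol; the gap is 6.5 kcal/mol, and the lower barrier is the trifluoromethyl member's.

The bromo member comes to a barrier of 36.7 kcal/mol in a conductor-like polarizable continuum model of acetonitrile, the trifluoromethyl member to one of 29.5 kcal/mol; the trifluoromethyl member's is the lower by 7.2 kcal/mol.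

With the change of medium the bromo member's barrier moves by +1.6 kcal/mol and the trifluoromethyl member's by +0.9 kcal/mol; the gap between the two, counted as the trifluoromethyl member's barrier less the bromo member's, changes from -6.5 kcal/mol to -7.2 kcal/mol, by 0.7 kcal/mol.

With 350 pairs of 307 reactions of this class counted, the median size of a barrier's move is 1.4 kcal/mol, that of a gap's move 0.4 kcal/mol; 0.7 kcal/mol or less is the move of eight gaps in ten; of the 237 pairs whose gap is called in the gas phase, the order in the conductor-like model of acetonitrile is the same in 213, the reverse in none and too close to call in 24; this pair is among those counted.

If a further pair of this class is in question, the gap in the gas phase carries over to the conductor-like model of acetonitrile as it is, within 0.7 kcal/mol in eight cases of ten; the barriers themselves move at least twice as far: 1.4 kcal/mol in the median against 0.4 kcal/mol; what is counted is what the change of medium does to a pair's gap, not the error of the continuum model.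

This pair's gap moves by 0.7 kcal/mol, within the allowance of 0.7 kcal/mol; the trifluoromethyl member has the lower barrier in the gas phase and in the conductor-like model of acetonitrile alike: the order holds.

How often such an estimate holds was counted on some computed cases of the class; for further cases it may hold less often.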